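`Cl[C:2]#[N+:9][N-:3]c1ccccc1.O=C[CH:6]=[CH2:5]`

Chlorine sits on C2 and a phenyl ring on N3, the two ends of the three-atom chain C2, N9, N3, and a formyl group sits on C6, next to the methylene end C5 of the alkene. As drawn, the whole step is `Cl[C:2]#[N+:9][N-:3]c1ccccc1.O=C[CH:6]=[CH2:5]>>O=C[C@@H:6]1[C:2](Cl)=[N:9][N:3](c2ccccc2)[CH2:5]1`.

As drawn, from left to right, this step is a 1,3-dipolar cycloaddition of a nitrile imine to an alkene.

What does each partner bring? One partner, `Cl[C:2]#[N+:9][N-:3]c1ccccc1`, is neutral overall and carries two formal charges: a plus on the central atom N9 and a minus on N3. A triple bond joins C2 to N9, and a single bond joins N9 to N3. The other partner, `O=C[CH:6]=[CH2:5]`, is an aldehyde whose carbonyl carbon is bonded directly to C6 of the carbon-carbon double bond C6-C5. C6 carries one hydrogen, and C5 carries two.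

Which bonds change between the labelled atoms? Two bonds form. C2-C6 is a new bond from the chlorine-bearing carbon to the carbon with the formyl group. N3-C5 is a new bond from the phenyl-bearing nitrogen to the methylene end. C6-C5 drops to a single bond. C2-N9, a triple bond in the reactant, is drawn as a double bond in the product.

What is new in the product? The structure `O=C[C@H:6]1[CH2:5][N:3](c2ccccc2)[N:9]=[C:2]1Cl` has a ring of five atoms, closed by the two new bonds, and its formal charges are gone. C2 keeps its chlorine, N3 keeps its phenyl ring, C6 keeps its formyl group and hydrogen, and C5 is a ring methylene.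

Both barriers are electronic energies in the gas phase, counted from the complex of the two partners, on geometries from B3LYP-D3(BJ)/def2-SVP. From the separated molecules this step's barrier at M06-2X/def2-TZVP reads 2.2 kcal/mol; they first bind to a complex 5.3 kcal/mol below them, and from that complex the barriers here are counted.

At M06-2X/def2-TZVP this step's barrier is 7.5 kcal/mol, at ωB97M-V/def2-TZVP 6.1 kcal/mol: a move by -1.4 kcal/mol. The class's own record, 285 steps computed alike: a median move of -1.0 kcal/mol, eight of ten from -1.4 kcal/mol to -0.5 kcal/mol: this step lies at the lower edge of that span. A next step of this class computed alike: its barrier at M06-2X/def2-TZVP plus the class's median, give or take 0.5 kcal/mol, is what to expect at ωB97M-V/def2-TZVP: it held in eight of ten or more of these steps. For this step the sum is 6.5 kcal/mol and the barrier at ωB97M-V/def2-TZVP 6.1 kcal/mol: 0.4 kcal/mol apart, within the allowance; taken as it is, the barrier at M06-2X/def2-TZVP misses that at ωB97M-V/def2-TZVP by 1.4 kcal/mol; this step is itself among the 285 steps counted.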